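`CCO[C:5]1=[CH:7][C:9](=O)[C@H:2]1C#N`

Four bonds have to change here, C9-C2, C9-C7, C5-C2 and C7-C5, and you can read them off the reaction as drawn: `CCO[C:5]1=[CH:7][C:9](=O)[C@H:2]1C#N>>CCO/[C:5]([CH:7]=[C:9]=O)=[CH:2]\C#N`. The step drawn here, read from left to right, is an electrocyclic ring opening of a cyclobutenone to a vinylketene.

What do you start from? The reactant is a four-membered ring of carbon atoms with a ketone in it. Go round the ring and you meet C5, C7, C9 and C2, and then you are back at C5. C5 carries the ethoxy group through its oxygen, and the ring's one carbon-carbon double bond joins it to C7. C7 carries one hydrogen. C9 is the ketone carbon, with its oxygen doubly bound. C2 carries one hydrogen and the cyano group, and as drawn it is a stereocentre, joined to both C9 and C5.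

Which bond is broken? C9-C2 breaks, and that opens the ring. What happens to the other three? C9-C7 rises to a double bond. C5-C2 rises to a double bond. C7-C5 drops to a single bond.

What is new in the product? It is an open chain that ends in a ketene, with C7 and C9 doubly bound and the oxygen on C9. The stereocentre at C2 is gone. The new double bond between C5 and C2 has the ethoxy group on C5 and the cyano group on C2 on the same side as drawn.

Gas phase, electronic energies, barriers from the minimum at the reactant end of the path; the geometries come from B3LYP-D3(BJ)/def2-SVP. This step's barrier is 14.1 kcal/mol at B3LYP-D3(BJ)/def2-SVP and 17.8 kcal/mol at ωB97M-V/def2-TZVP: it moves by +3.7 kcal/mol. In its class, 91 steps computed alike, the same change comes to +4.1 kcal/mol in the median and to between +2.9 kcal/mol and +5.2 kcal/mol in eight of ten: this step lies inside that span. For a next step of this class computed alike: add the class's median to the barrier at B3LYP-D3(BJ)/def2-SVP and allow for 1.2 kcal/mol: so near the sum came to the barrier at ωB97M-V/def2-TZVP in eight of ten or more of these steps. Tried on this step: 18.2 kcal/mol expected, 17.8 kcal/mol found at ωB97M-V/def2-TZVP: off by 0.4 kcal/mol, inside the allowance.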